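Question: given `C1CCC([C@H:5]2O[CH2:4][CH:9]=[CH:8]2)C1>>C1CCC([c:5]2o[cH:4][cH:9][cH:8]2)C1.[H][H]`, with the H5-H4 bond to be made and the H5-C5 and C4-H4 bonds to be broken, what margin belongs on the barrier of a further reaction of its class? As drawn, from left to right, this step is a loss of dihydrogen from a five-membered ring (a 1,4-elimination across the ring). The reactant `[CH:9]1=[CH:8][C@@H:5](C2CCCC2)O[CH2:4]1` is a dihydrofuran: a five-membered ring of one oxygen atom and the four carbons C5, C8, C9 and C4, with its one double bond between C8 and C9. The oxygen is bonded to C5 and to C4. Beside its ring bonds to the oxygen and to C8, C5 bears H5 and a cyclopentyl group, and it is the one stereocentre of the reactant. Beside its ring bonds to the oxygen and to C9, C4 bears two hydrogens: H4 and a second hydrogen without a label. C8 and C9 bear one hydrogen each, and these two hydrogens stay where they are drawn. The cyclopentyl group is a saturated ring of five carbons, joined to C5 by a single carbon-carbon bond, and none of its bonds changes. The two ring bonds to oxygen also stay in place. H5 and H4 end up bonded to each other in `[H][H]`. The other product, `[cH:9]1[cH:4]o[c:5](C2CCCC2)[cH:8]1`, is a cyclopentylfuran, and what is new in it is the pair of double bonds in the ring: C5-C8 rises to a double bond, C9-C4 rises to a double bond, and C8-C9 drops to a single bond. C5 now bears the cyclopentyl group and has lost H5, and C4 keeps one hydrogen. Counted from the reactant at its lowest located minimum; in this class one molecule passes through the saddle point; all at B3LYP-D3(BJ)/def2-SVP in the gas phase, the geometries and harmonic frequencies too. Vibrations keep half a quantum each even at absolute zero: the zero-point energy; its change on the way to the saddle point goes into the barrier. The barrier goes from 51.2 kcal/mol in electronic energy to 46.4 kcal/mol with zero-point energy: by -4.8 kcal/mol. 159 reactions counted for the class: a median correction of -4.6 kcal/mol, four in five between -5.1 kcal/mol and -4.5 kcal/mol. A margin of 0.5 kcal/mol around the electronic barrier less 4.6 kcal/mol took in at least four in five of these reactions: keep it for a further reaction. Here: 46.6 kcal/mol with the median correction, 46.4 kcal/mol by the calculation: 0.2 kcal/mol apart, inside the margin.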